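Which bonds have to be made and broken in `C[C:3]#[N+:4][C-:8](CC#N)[CH:6]=[CH2:2]>>C[C:3]1=[N:4][C:8](CC#N)=[CH:6][CH2:2]1`, and how high is its barrier?

As drawn, from left to right, this step is a 1,5-electrocyclisation of a C-vinyl nitrile ylide.

Start with the labels. One new bond has to be made: C3-C2, which joins the two ends of the open chain C3, N4, C8, C6, C2. No bond is marked to break outright, and the other changes you can read off the drawing are changes of order. C3-N4 drops from a triple bond to a double bond. C6-C2 drops to a single bond. C8-C6 rises to a double bond. C8-N4 is drawn as a single bond on both sides.

Now look at what sits on each of these atoms in the reactant. C3 carries a methyl group and is tied by the triple bond to N4, which bears the formal positive charge. N4 is bonded to C8, which bears the formal negative charge. C8 also carries a cyanomethyl group and the vinyl group, with C6 as the vinyl carbon attached to C8 and C2 as its methylene end. C6 has one hydrogen and C2 has two. The cyano group stands at the end of the cyanomethyl arm, away from the chain of five labelled atoms, and none of its bonds is among those that change.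

What is new in the product is a five-membered ring made of those five atoms, and N4 and C8 are formally neutral.

Electronic energies in the gas phase, barriers from the reactant at its lowest located minimum; both levels on geometries from B3LYP-D3(BJ)/def2-SVP.

The barrier of this step: 13.1 kcal/mol at M06-2X/def2-TZVP; 9.8 kcal/mol at ωB97M-V/def2-TZVP; the move, -3.3 kcal/mol.

In its class, 39 steps computed alike, the same change comes to -2.8 kcal/mol in the median and to between -3.2 kcal/mol and -2.6 kcal/mol in eight of ten: this step lies under the lower end of that span.

In eight of ten or more of these steps the class's median, added to the barrier at M06-2X/def2-TZVP, gave the barrier at ωB97M-V/def2-TZVP to within 0.4 kcal/mol: on a next step of the class computed alike allow for that much.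

For this step the sum did not come within the allowance: 10.3 kcal/mol, 0.5 kcal/mol from its barrier at ωB97M-V/def2-TZVP; with nothing added the two barriers lie 3.3 kcal/mol apart; this step is itself among the 39 steps counted.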